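Which bonds change when this substituted ring opens, and what can I say about the barrier of the next reaction like it?

Let us take it from the drawing, and look at which groups sit on the reacting atoms in `CO[C@@:2]1(C)[CH:5]=[CH:4][CH2:6]1>>CO/[C:2](C)=[CH:5]/[CH:4]=[CH2:6]`. As drawn, from left to right, this step is an electrocyclic ring opening of a cyclobutene.

The reactant is a ring of four carbon atoms, and its atoms in ring order are C2, C5, C4 and C6. C2 is the one ring atom with no hydrogen: it carries a methoxy group through oxygen and a methyl group, and it is a stereocentre as drawn. The molecule therefore holds two methyl groups, one directly on C2 and one on the oxygen. C6 is a ring methylene with two hydrogens and no other substituent. C5 and C4 each carry one hydrogen, and they share the double bond of the ring. C5 stands next to the substituted carbon, and C4 stands next to the methylene. Both structures are neutral, and they contain the same atoms.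

Now the changes. The bond C2-C6 breaks, and the ring is lost with it. C5-C4 drops to a single bond. C2-C5 rises to a double bond. C4-C6 rises to a double bond. The result is the open-chain diene `[CH2:6]=[CH:4]/[CH:5]=[C:2](\C)OC`, in which C2 still bears its methoxy and methyl groups but is a stereocentre no longer, and C6 is a terminal methylene.

In this class one molecule passes through the saddle point; level, geometries and harmonic frequencies: B3LYP-D3(BJ)/def2-SVP, gas phase; both barriers count from the reactant at its lowest located minimum. Added here is the change in zero-point energy, the energy that a molecule's vibrations keep even at absolute zero. In electronic energy 26.5 kcal/mol, with zero-point energy 25.0 kcal/mol: this reaction's correction comes to -1.5 kcal/mol. Four in five of 208 counted reactions of the class show a correction from -2.1 kcal/mol to -1.6 kcal/mol, median -1.8 kcal/mol. For a further reaction of the class: its electronic barrier less 1.8 kcal/mol, margin 0.3 kcal/mol: enough in at least four of five counted reactions. 26.5 kcal/mol less 1.8 kcal/mol leaves 24.7 kcal/mol; computed: 25.0 kcal/mol; the gap, 0.3 kcal/mol, lies inside the margin.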